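Start with the groups in `CO[C:1]1=[C:9](OC)[C@H:6](OC(C)(C)C)[C:3]1=O>>CO[C:1](/[C:9](OC)=[CH:6]/OC(C)(C)C)=[C:3]=O`. The ring in the reactant has four carbons. C6 carries a tert-butoxy group and one hydrogen. C3 is the ring carbonyl carbon, and it is bonded to both C1 and C6. C1 and C9 each carry a methoxy group, and they share the ring double bond.

As drawn, from left to right, this step is an electrocyclic ring opening of a cyclobutenone to a vinylketene.

C3-C6 breaks. C1-C9 drops to a single bond. C9-C6 rises to a double bond, and C3-C1 rises to a double bond. In the drawn product C3 is the central carbon of the ketene, doubly bonded to C1 and to its oxygen. The tert-butoxy group stays on C6, and each methoxy group stays on its own carbon.

The forecaster reasoned that the electrons would reorganise through a cyclic array. That should mean a single transition state and a path in one stage. The forecaster argued that the oxygen on C6 would weaken C3-C6 in the transition state and would stabilise the forming double bond to C9, so the barrier should be lower than for a bare cyclobutenone. The methoxy groups on C1 and C9 should stabilise the reactant somewhat, and the forecaster thought that this would partly offset that help. The forecaster judged that the balance of these effects would fix the height of the barrier. The product should lie close in energy to the reactant, perhaps slightly above it, so the transition state should be central, near the middle of the path.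

Now the path. Energies are given in electronic energy at B3LYP-D3(BJ)/def2-SVP in the gas phase, unless something else is named, and a barrier is counted from the minimum at the reactant end of the path. The bond orders are of Wiberg's kind, in the IAO basis and the charges are IAO charges.

The bond to watch is C3-C6: at 26% of the stretch of the path in which the bonds change the electronic energy at B3LYP-D3(BJ)/def2-SVP in the gas phase is 14.5 kcal/mol above the minimum at the reactant end of the path, with C3-C6 at 1.73 Å (bond order 0.76).

Where does the transition state lie? The transition state lies at 59% of the stretch of the path in which the bonds change. The blind forecast that the transition state would be central does not hold: judged by how far the bond changes have come, the transition state is late.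

How high is the transition state? The calculation gives a barrier in electronic energy above the minimum at the reactant end of the path at B3LYP-D3(BJ)/def2-SVP in the gas phase that comes to 24.7 kcal/mol. Beside it stands a barrier in electronic energy above the minimum at the reactant end of the path at ωB97M-V/def2-TZVP//B3LYP-D3(BJ)/def2-SVP in the gas phase that comes to 29.2 kcal/mol. The blind forecast of 25.0 kcal/mol for the barrier in electronic energy above the minimum at the reactant end of the path at B3LYP-D3(BJ)/def2-SVP in the gas phase came out 0.3 kcal/mol too high, which counts as a hit.

On the profile: the blind forecast that the path would run in one stage holds: the path runs in one stage.

Then back to C3-C6: at 75% of the stretch of the path in which the bonds change the electronic energy at B3LYP-D3(BJ)/def2-SVP in the gas phase is 22.9 kcal/mol above the minimum at the reactant end of the path, with C3-C6 at 2.49 Å (bond order 0.15). The point at 75% of that stretch is not the path's end: its energy stands 5.3 kcal/mol above the minimum at the product end of the path. The step has a 17.6 kcal/mol reaction energy in electronic energy between the minima at the two ends of the path at B3LYP-D3(BJ)/def2-SVP in the gas phase. At this level, and between these minima, the product lies further above the reactant than the forecaster expected.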